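For the step `C[C@H:9]1[CH:7]=[C:5](Cl)[CH2:8][N:2]=[N:6]1>>C/[CH:9]=[CH:7]/[C:5](Cl)=[CH2:8].[N:2]#[N:6]`, which bonds change between the labelled atoms, what barrier does the calculation give, and what is to be allowed for on a next step of its class? Two bonds have to be broken, C9-N6 and C8-N2, and the other four changes are changes of bond order between atoms that are already joined. The step drawn here, read from left to right, is a retro-Diels-Alder loss of dinitrogen from a 3,6-dihydropyridazine to a diene. The reactant `C[C@H:9]1[CH:7]=[C:5](Cl)[CH2:8][N:2]=[N:6]1` is a six-membered ring of four carbon atoms and two nitrogen atoms, and it runs C9, C7, C5, C8, N2, N6 and back to C9. It holds two double bonds: C7-C5 between two ring carbons, and N2-N6 between the two adjacent nitrogens. C9 is a stereocentre; it bears the methyl group and one hydrogen and is joined to C7 and to N6. C7 bears one hydrogen, C5 bears the chlorine, and C8 is a methylene carbon between C5 and N2. The two nitrogens carry no substituent outside the ring. Breaking C9-N6 and C8-N2 opens the ring at both of its carbon-nitrogen bonds and gives two molecules. N2 and N6 leave as dinitrogen `[N:2]#[N:6]`, and N2-N6 rises to a triple bond. The four carbons stay joined as an open chain in `C/[CH:9]=[CH:7]/[C:5](Cl)=[CH2:8]`: C9-C7 rises to a double bond, C5-C8 rises to a double bond, and C7-C5 drops to a single bond. C9 is no longer a stereocentre; it now bears the methyl group and one hydrogen on a double bond drawn trans, with the methyl group and C5 on opposite sides. C5 still bears the chlorine, and C8 is now a terminal methylene end.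
The geometries come from B3LYP-D3(BJ)/def2-SVP; the barriers, electronic energies in the gas phase, count from the reactant at its lowest located minimum. 8.8 kcal/mol at B3LYP-D3(BJ)/def2-SVP, 7.2 kcal/mol at B3LYP-D3(BJ)/def2-TZVP: this step's barrier moves by -1.6 kcal/mol between the two. That move has a median of -1.7 kcal/mol in its class (326 steps computed alike) and runs from -2.0 kcal/mol to -1.2 kcal/mol in eight of ten: this step lies inside that span. What to allow for on a next step of this class computed alike: 0.5 kcal/mol around the barrier at B3LYP-D3(BJ)/def2-SVP with the class's median added, as in eight of ten or more of these steps. This step's own sum, 7.1 kcal/mol, misses its barrier at B3LYP-D3(BJ)/def2-TZVP by 0.1 kcal/mol: within the allowance.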